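The forecaster's first thought went to the two ends of the reaction as drawn: `C/[C:5](N)=[NH+:4]/[C-:6](C)C.O[CH3:3]>>C[CH:5](N)[NH:4][C:6](C)(C)[CH2:3]O`. Partner A is `C/[C:5](N)=[NH+:4]/[C-:6](C)C`, which bears N4, C5 and C6, and partner B is `[CH3:3]O`, which bears H3 and C3.

Reading the drawing, for my own later use. Partner A has a formal plus on N4 and a formal minus on C6, with N4 double-bonded to C5 and single-bonded to C6. C5 carries a methyl group and an amino group, and C6 carries two methyl groups. Partner B is a single carbon, C3, with a hydroxyl group and three hydrogens, one of them H3. The product is `C[CH:5](N)[NH:4][C:6](C)(C)[CH2:3]O`, neutral, with the former H3 now on C5 and C3 now on C6. Two bonds form, C6-C3 and C5-H3, and one breaks, C3-H3. The ring at the transition state holds C5, N4, C6, C3 and H3: five atoms.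

The forecaster pictured the whole change as one concerted motion. It reasoned that H3 would leave C3 and land on C5 while C6 closed onto C3. To the forecaster C5 was the electrophilic end and C6 the nucleophilic end. It thought of the shift as hydride-like, with the carbon-carbon bond forming at the carbon left behind. The forecaster argued that the hydroxyl oxygen on C3 would make C3-H3 easier to stretch than in a plain alkane. It expected the two methyl groups on C6 to push the C6-C3 distance long at the transition state. The forecaster judged partner A to be a high-energy species, and it reasoned that going to a neutral product with a new carbon-carbon bond would release a great deal of energy. So the transition state should sit early, with C3-H3 moderately stretched and C6-C3 long. The forecaster reasoned that partner B would be a reluctant hydride donor, and it thought the required geometry would be costly. The forecaster concluded with a figure for the barrier, one length each for C3-H3 and C6-C3, and an early transition state.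

Now the calculation, starting with the shape of the path. The path runs in one stage. What follows is electronic energy at ωB97M-V/def2-TZVP on geometries from B3LYP-D3(BJ)/def2-SVP in the gas phase wherever nothing else is named, with each barrier counted from the separated molecules.

How high is the climb to the saddle point? On the geometries optimised at B3LYP-D3(BJ)/def2-SVP, the saddle point's and those of the minima on both sides, the barrier in electronic energy above the separated molecules in the gas phase comes to 24.2 kcal/mol at B3LYP-D3(BJ)/def2-SVP, 31.0 kcal/mol at M06-2X/def2-TZVP and 30.5 kcal/mol at ωB97M-V/def2-TZVP. The blind forecast of 32.0 kcal/mol for the barrier in electronic energy above the separated molecules at ωB97M-V/def2-TZVP//B3LYP-D3(BJ)/def2-SVP in the gas phase came out 1.5 kcal/mol too high, which counts as a hit.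

Next, what each partner pays to reach its geometry at the saddle point. The electronic distortion energy of partner A at B3LYP-D3(BJ)/def2-SVP in the gas phase, 24.3 kcal/mol, is smaller than that of partner B, 34.8 kcal/mol. Set against those two costs stands an electronic interaction energy of -34.9 kcal/mol between the two distorted partners at the transition state at B3LYP-D3(BJ)/def2-SVP in the gas phase.

Then the distances, beginning with the new carbon-carbon contact. The optimised structure has C6-C3 at 1.55 Å at the product end of the path, against C6-C3 at 2.72 Å at the transition state. The forecast of 2.30 Å for C6-C3 came out 0.42 Å too short.

Now the bond that breaks. It starts from C3-H3 at 1.11 Å at the reactant end of the path and stands at C3-H3 at 1.49 Å at the transition state. The forecast of 1.30 Å for C3-H3 came out 0.19 Å too short.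

H3 also has its new neighbour to reach. The computed geometry has C5-H3 at 1.33 Å, against C5-H3 at 1.11 Å at the product end of the path. C3-H3 at the transition state, 1.49 Å, is longer than C5-H3, 1.33 Å.

Which pairing of frontier orbitals is the closer one? Partner A has the HOMO of partner A at -3.4 eV at B3LYP-D3(BJ)/def2-SVP and the LUMO of partner A at 0.1 eV at B3LYP-D3(BJ)/def2-SVP. Partner B has the HOMO of partner B at -7.3 eV at B3LYP-D3(BJ)/def2-SVP and the LUMO of partner B at 1.4 eV at B3LYP-D3(BJ)/def2-SVP. The gap from the HOMO of partner A to the LUMO of partner B at B3LYP-D3(BJ)/def2-SVP, 4.8 eV, is smaller than the gap from the HOMO of partner B to the LUMO of partner A at B3LYP-D3(BJ)/def2-SVP, 7.4 eV.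

Before any talk of electron counts on the partners, a note on definitions: the bond orders are of Wiberg's kind, in the IAO basis and the charges are IAO charges, at B3LYP-D3(BJ)/def2-SVP. Partner A has given up 0.11 e of charge at the transition state, and partner B has taken up 0.11 e of charge at the transition state.

Bond orders come next, for the three bonds that form or break. The saddle point carries C6-C3 with a bond order of 0.28 at the transition state, C5-H3 with a bond order of 0.52 and C3-H3 with a bond order of 0.42. Inside partner A the two links to N4 stand as C6-N4 with a bond order of 1.33 and C5-N4 with a bond order of 1.02.

How far has each bond travelled by then? C6-C3 has made 29% of its change in bond order. C5-H3 has made 56% of its change in bond order, and C3-H3 has made 55% of its change in bond order. At the transition state, C5-H3 is further along than C6-C3. On average the three forming and breaking bonds stand at 47% of their change in bond order at the transition state. The blind forecast that the transition state would be early does not hold: the saddle point is central.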